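`C[C:1](C[CH:4]=[C:7](C)C)=[C:5]=N`

The bonds of this step change inside a ring of four reacting atoms at the saddle point, C1, C5, C7 and C4: `C[C:1](C[CH:4]=[C:7](C)C)=[C:5]=N>>[H]/N=[C:5]1/[C:1]2(C)C[CH:4]2[C:7]1(C)C`.

In the reactant, C1 carries a methyl group and a double bond to C5, and C5 carries a double bond to a nitrogen bearing one hydrogen. A methylene carbon links C1 to C4, and C4 is doubly bonded to C7, which bears two methyl groups. Across the step, C1-C4 forms and C7-C5 forms. C1-C5 drops to a single bond, and C7-C4 drops to a single bond. The product as drawn has a four-membered carbon ring of C1, C5, C7 and C4, and a three-membered ring of C1, C4 and the methylene carbon.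

The saddle point and the minima on both sides were optimised at B3LYP-D3(BJ)/def2-SVP; every other level here is a single point on those geometries. How high is the barrier of this step, what is its reaction energy, and how far do these two numbers differ from level to level?

Unless something else is named, an energy here is an electronic energy at B3LYP-D3(BJ)/def2-SVP in the gas phase, and a barrier is counted from the minimum at the reactant end of the path. The calculation arrives at a barrier in electronic energy above the minimum at the reactant end of the path at B3LYP-D3(BJ)/def2-SVP in the gas phase that comes to 34.3 kcal/mol. With it comes a 0.8 kcal/mol reaction energy in electronic energy between the minima at the two ends of the path at B3LYP-D3(BJ)/def2-SVP in the gas phase.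

What does B3LYP/def2-SVP give for the same step? On those geometries the calculation yields a barrier in electronic energy above the minimum at the reactant end of the path at B3LYP/def2-SVP//B3LYP-D3(BJ)/def2-SVP in the gas phase that comes to 36.1 kcal/mol. Beside it stands a 2.0 kcal/mol reaction energy in electronic energy between the minima at the two ends of the path at B3LYP/def2-SVP//B3LYP-D3(BJ)/def2-SVP in the gas phase.

What part of the barrier belongs to the dispersion term? At B3LYP-D3(BJ)/def2-SVP, in electronic energy, the D3(BJ) dispersion term lowers the barrier, counted from the minimum at the reactant end of the path, by 1.8 kcal/mol.

What does M06-2X/def2-TZVP give? The calculation here returns a barrier in electronic energy above the minimum at the reactant end of the path at M06-2X/def2-TZVP//B3LYP-D3(BJ)/def2-SVP in the gas phase that comes to 38.4 kcal/mol. The step then carries a -1.9 kcal/mol reaction energy in electronic energy between the minima at the two ends of the path at M06-2X/def2-TZVP//B3LYP-D3(BJ)/def2-SVP in the gas phase. As for the shift, in electronic energy in the gas phase, the change from B3LYP-D3(BJ)/def2-SVP to M06-2X/def2-TZVP//B3LYP-D3(BJ)/def2-SVP raises the barrier, counted from the minimum at the reactant end of the path, by 4.1 kcal/mol.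

What does ωB97M-V/def2-TZVP give for this step? One number is a barrier in electronic energy above the minimum at the reactant end of the path at ωB97M-V/def2-TZVP//B3LYP-D3(BJ)/def2-SVP in the gas phase that comes to 37.5 kcal/mol. The other is a -3.1 kcal/mol reaction energy in electronic energy between the minima at the two ends of the path at ωB97M-V/def2-TZVP//B3LYP-D3(BJ)/def2-SVP in the gas phase. And the shift for this last level? In electronic energy in the gas phase, the change from B3LYP-D3(BJ)/def2-SVP to ωB97M-V/def2-TZVP//B3LYP-D3(BJ)/def2-SVP raises the barrier, counted from the minimum at the reactant end of the path, by 3.1 kcal/mol.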